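What happens to this chlorinated aryl compound, and which bonds change on the way to its product?

Start from the drawing, `Clc1cccc([C:1]2=[CH:5][CH2:3][CH2:4]2)c1>>Clc1cccc([C:1]([CH:5]=[CH2:3])=[CH2:4])c1`, and from the groups on the atoms that react. The step drawn here, read from left to right, is an electrocyclic ring opening of a cyclobutene.

The reactant is built from two rings joined by one single bond. One is a benzene ring that carries a chlorine atom meta to the point of attachment. The other is a four-membered carbon ring holding one double bond. Labelled, this second ring runs C1, C5, C3, C4 and back to C1. C1 bears the aryl group, has no hydrogen and is doubly bonded to C5. C5 bears one hydrogen and no other substituent. C3 and C4 are two methylene carbons, each with two hydrogens, and they are bonded to each other. C4 is singly bonded to C1, which completes the ring as drawn. The chlorine is bonded to a benzene carbon, and no labelled atom bears it.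

Now read across the arrow. C3-C4 breaks, and that opens the ring. C3-C5 rises to a double bond. C1-C4 rises to a double bond. C5-C1 drops to a single bond. No atom enters or leaves, and no bond to hydrogen changes, so the product is an isomer of the reactant. The benzene ring and its chlorine are the same on both sides of the arrow. What is new in the product is an open chain with two terminal methylene ends, C3 on C5 and C4 on C1, and the aryl group is still on C1.

Counted from the reactant at its lowest located minimum; in this class one molecule passes through the saddle point; all at B3LYP-D3(BJ)/def2-SVP, geometries and harmonic frequencies too, as an ideal gas at 298.15 K and 1 atm. Added here are the changes in zero-point energy and thermal enthalpy and the entropy term, which is minus the temperature times the change in entropy. The barrier goes from 35.5 kcal/mol in electronic energy to 33.9 kcal/mol in free energy: by -1.6 kcal/mol. 208 reactions of the class are counted: their median correction is -1.8 kcal/mol, and four of five run from -2.5 kcal/mol to -1.3 kcal/mol; here it lies inside that range. What to try on a further reaction of the class: take off 1.8 kcal/mol, allow a margin of 0.7 kcal/mol; at least four cases in five stayed inside that. Here: 35.5 kcal/mol less 1.8 kcal/mol leaves 33.7 kcal/mol, against 33.9 kcal/mol computed: 0.2 kcal/mol apart, inside the margin.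

How often such an estimate holds was counted on some computed cases of the class; for further cases it may hold less often.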